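`[CH2:9]=[O+:2][O-:5].O=C1CCC[CH:7]=[C:6]1F>>O=C1CCC[C@@H:7]2[CH2:9][O:2][O:5][C@:6]12F`

`[CH2:9]=[O+:2][O-:5].C[C:6]1=[CH:7]CCCC1=O>>C[C@@:6]12C(=O)CCC[C@@H:7]1[CH2:9][O:2][O:5]2`

Taken from left to right as drawn, the one reaction is a 1,3-dipolar cycloaddition of a carbonyl oxide to an alkene and so is the other.

One change separates the two: the fluoro member carries a fluorine on C6 where the methyl member carries a methyl group. Left-hand side, both members: two molecules. One is the carbonyl oxide, with C9 double-bonded to O2, a formal plus on O2 and a formal minus on O5. The other is a six-membered ring ketone whose ring double bond is C7-C6, with C6 bonded directly to the ketone carbon. Right-hand side, both members: one uncharged molecule with two rings sharing C7 and C6. New on that side are C9-C7 and O5-C6, and these close a five-membered ring of C7, C9, O2, O5 and C6. C9-O2 drops to a single bond, and C7-C6 drops to a single bond. No bond is gone entirely. The changed group sits directly on C6, an atom whose bonds change, on both sides: on the left at a doubly bonded ring carbon, on the right at a ring-fusion carbon that also holds O5.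

Which member has the lower, that is the more negative, reaction energy is said only for differences above 1.0 kcal/mol; reactants and products keep the structures optimised at B3LYP-D3(BJ)/def2-SVP, at whichever level their energy is computed; the four reaction energies are electronic energies, computed for the gas phase; both reaction energies are defined alike: the difference between the separate, relaxed molecules of the two sides, with the left-hand side subtracted.

At M06-2X/def2-TZVP the reaction energy of the fluoro member is -73.0 kcal/mol and that of the methyl member -64.6 kcal/mol; the two differ by 8.4 kcal/mol, with the fluoro member the lower.

For the reaction energy at ωB97M-V/def2-TZVP the calculation returns -73.7 kcal/mol for the fluoro member and -65.2 kcal/mol for the methyl member; the two differ by 8.5 kcal/mol, with the fluoro member the lower.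

On paper, the methyl member's reaction forwards and the fluoro member's backwards add up to an exchange, whose energy is the methyl member's reaction energy less the fluoro member's.

Between M06-2X/def2-TZVP and ωB97M-V/def2-TZVP the shifts in reaction energy are -0.7 kcal/mol for the fluoro member, -0.6 kcal/mol for the methyl member; the difference was +8.4 kcal/mol and becomes +8.5 kcal/mol: a change of 0.1 kcal/mol.

For 196 pairs from 175 reactions of the class, the median sizes are 0.3 kcal/mol for the shift of a reaction energy and 0.3 kcal/mol for the change of a difference; in eight pairs out of ten the change stays at 0.5 kcal/mol or less; a lower member can be named at M06-2X/def2-TZVP in 128 pairs: at ωB97M-V/def2-TZVP the same member is lower in 121, the other in none, and the call is too close in 7; that count includes this pair.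

Looking ahead to the next pair of this class, the difference at ωB97M-V/def2-TZVP can be put equal to the one at M06-2X/def2-TZVP, a rule that is off by 0.5 kcal/mol or less eight times out of ten; of the 128 ranked pairs the ranking survives in 121; single reaction energies are shifted no more than differences in this class: 0.3 kcal/mol against 0.3 kcal/mol in the median; whether either level is right in itself, these counts do not say.

The rule, applied to this pair, misses by 0.1 kcal/mol, within the 0.5 kcal/mol allowed; and the fluoro member keeps the lower reaction energy from M06-2X/def2-TZVP to ωB97M-V/def2-TZVP.

How often such an estimate holds was counted on some computed cases of the class; for further cases it may hold less often.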